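At the reactant end of the path stand two separate molecules, the three-atom unit `C[C:4]#[N+:7][O-:1]` and the alkene `CN(C)/[CH:8]=[CH:9]/C#N`. In the former, C4 carries a methyl group and is triply bonded to N7, which bears a formal positive charge. N7 in turn holds O1, which bears the formal negative charge. In the alkene, C8 carries the dimethylamino group and C9 the cyano group, and the two carbons are joined by a double bond. The product, `CN(C)[C@@H:8]1[O:1][N:7]=[C:4](C)[C@H:9]1C#N`, is a five-membered ring made of O1, N7, C4, C9 and C8.

Reading the two sides against each other gives the list of changes. Two bonds form: C4-C9 is a new bond between the methyl-bearing carbon and the cyano-bearing carbon, and O1-C8 is a new bond between the oxygen and the amino-bearing carbon. C4-N7 drops to a double bond. C9-C8 drops to a single bond. The reacting atoms form a ring of five atoms at the transition state.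

The drawn structures leave several things open. How high is the barrier? Where on the path does the transition state lie? Do the two new bonds change together or one after the other? These questions are taken in turn while the path is followed from the reactant side to the product side.

Two conventions are needed for that. For the energies, the level is B3LYP-D3(BJ)/def2-SVP in the gas phase and the energies are given in electronic energy, unless something else is named; a barrier is counted from the complex of the two partners. For the bonding, by bond order is meant the Wiberg bond order in the IAO basis, by charge the IAO charge.

The place to look at the start is the pair of gaps that the ring closure has to bridge, one from C4 to C9 and one from O1 to C8. In the calculation, 2% into the stretch of the path in which the bonds change, the electronic energy at B3LYP-D3(BJ)/def2-SVP in the gas phase stands at 13.2 kcal/mol above the complex of the two partners; C4-C9 is 2.51 Å long (bond order 0.06), O1-C8 is 2.61 Å long (0.05).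

Next comes the top of the profile. As to its position, the transition state lies at 28% of the stretch of the path in which the bonds change. Its height comes out as a 19.9 kcal/mol barrier in electronic energy above the complex of the two partners at B3LYP-D3(BJ)/def2-SVP in the gas phase. A single-point energy on the same geometries gives a 21.2 kcal/mol barrier in electronic energy above the complex of the two partners at ωB97M-V/def2-TZVP//B3LYP-D3(BJ)/def2-SVP in the gas phase.

Beyond the top, the same two contacts remain the thing to watch, now on the product side of the path, where each can be held against the ring as drawn. The computed path shows that 76% into the stretch of the path in which the bonds change, the electronic energy at B3LYP-D3(BJ)/def2-SVP in the gas phase stands at 3.0 kcal/mol below the complex of the two partners; C4-C9 is 1.57 Å long (bond order 0.90), O1-C8 is 1.93 Å long (0.54).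

That leaves the question of sequence, which a comparison of single points is not meant to settle by itself. Followed over the whole stretch, along the path C4-C9 changes before O1-C8.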